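Let us put the reaction on the board as drawn: `[H]/N=C(\N)N[C@H]1C=C([C@@](OC)([O-:1])[NH+:9]2CCCC2)O[C@@](C)([C@H](O)[C@H](O)CO)[C@@H]1NC(C)=O.c1cc[nH:2][c:8](=[O:3])c1>>[H]/N=C(\N)N[C@H]1C=C([C@@](OC)([OH:1])[N:9]2CCCC2)O[C@@](C)([C@H](O)[C@H](O)CO)[C@@H]1NC(C)=O.c1cc[n:2][c:8]([OH:3])c1`. In the substrate, N9 is a ring nitrogen with a formal plus charge, and it carries H9. N9 sits on a tetrahedral carbon that also bears a methoxy group and O1, an oxygen with a formal minus charge. The fourth substituent on that carbon is one end of a ring carbon-carbon double bond. In the pyridone, N2 carries H2, and the neighbouring C8 carries O3 as a carbonyl oxygen.

What happens here is a proton relay by way of 2-pyridone which converts a zwitterionic tetrahedral adduct into the neutral one.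

Now we count what has to change. O1-H2 forms and H9-O3 forms; N9-H9 breaks and N2-H2 breaks. So H9 leaves N9 for O3, and H2 leaves N2 for O1. In the product, N9 is a neutral ring nitrogen, O1 is a hydroxyl oxygen, and O3 is a hydroxyl oxygen on C8. That leaves several open questions. At the saddle point, does each hydrogen sit nearer its old atom or its new one? Do the two hydrogens differ? What happens to O3-C8?

Let us note the reference lengths for the bonds that break: N9-H9 at 1.04 Å at the path's start, next to N2-H2 at 1.05 Å at the path's start. For the bonds that form, we note O1-H2 measuring 0.99 Å at the path's product end and H9-O3 at 1.01 Å in the path's last minimum.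

Which of the two new bonds is the shorter at the transition state? O1-H2 at the transition state, 1.15 Å, is shorter than H9-O3, 1.49 Å. And which of the two breaking bonds is the longer? N2-H2 in the transition structure, 1.35 Å, is longer than N9-H9, 1.09 Å.

We want bond orders too, and a word on them belongs on the board: GFN2-xTB supplied the Wiberg bond orders. Around H2, the computed structure shows an O1-H2 bond order of 0.51 in the transition state and an N2-H2 bond order of 0.36. Around H9, we find an N9-H9 bond order of 0.70 and an H9-O3 bond order of 0.19. And the carbon-oxygen bond of the pyridone, drawn double in the reactant and single in the product? Here the computation shows an O3-C8 bond order of 1.38 at the saddle point.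

That leaves the energies: how high is the saddle point, and where do the products lie?

The neural network potential OrbMol v2 gave both energies and geometries. For the energies, values are gas-phase electronic energy, counted from the path's first minimum, if nothing else is said; at the reactant end the molecules lie together as one complex. This step has a barrier of 4.5 kcal/mol. On the balance of the two sides, we write down a -1.2 kcal/mol reaction energy, from start to end of the path, where the products lie together as one complex. The path began from one starting conformer. The potential was trained to match ωB97M-V/def2-TZVPD. The energy of the saddle point was lowered by three tenths of a kcal/mol, to match DFT on steps of this kind.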